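`F[C:9]([CH:5]=[CH2:3])=[CH2:6].O=C[C:4](Br)=[CH2:7]`

Let us put both reactions on the board. On the right stands `[CH2:7]=[C:4](Br)C=O` in both cases, with C4 bearing the bromine and the aldehyde group and C7 as its methylene end. The left partner has its double bonds drawn at C3-C5 and C9-C6. In `[CH2:3]=[CH:5][C:9](=[CH2:6])F` the atom C9 carries a fluorine, and in `C=CC(=C)C` the same atom carries a methyl group. Nothing else differs between the two reactions.

Two bonds form, C3-C7 and C6-C4, and C5-C9 rises to a double bond in the drawn product, while C3-C5, C9-C6 and C4-C7 drop to single bonds. The atom C9 gains no new neighbour, but it stands directly beside C6, one end of a new bond. So the varied group sits next to a reacting atom, and C4, with its bromine and aldehyde group, is the atom that C6 joins. In both members the reacting atoms form a ring of six atoms, in an exo transition state with the aldehyde carbonyl group s-cis to the C4-C7 double bond.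

What should this one change do? The forecaster reasoned that a methyl group would push electron density into the diene and strengthen its match with the electron-poor dienophile. The forecaster thought that fluorine would withdraw electrons and leave the diene less nucleophilic. The forecaster judged that methyl would reach toward the bromine on C4 and add a cost there. The forecaster concluded that the electronic effect should outweigh that cost. It expected the methyl member to have the lower barrier and named a figure for the gap.

Barriers are counted from the separated molecules; unless something else is named they are given in electronic energy, in the gas phase, at ωB97M-V/def2-TZVP//B3LYP-D3(BJ)/def2-SVP. Now the two barriers: the blind forecast that the methyl member would have the lower barrier holds: the barrier in electronic energy above the separated molecules at ωB97M-V/def2-TZVP//B3LYP-D3(BJ)/def2-SVP in the gas phase for the methyl member, 17.0 kcal/mol, is lower than that for the fluoro member, 18.3 kcal/mol. As for the size of the gap, the blind forecast of 1.5 kcal/mol for the gap by which the methyl member would lie below the other, both barriers taken in electronic energy above the separated molecules at ωB97M-V/def2-TZVP//B3LYP-D3(BJ)/def2-SVP in the gas phase, came out 0.2 kcal/mol too large, which counts as a hit. Going from methyl to fluoro on C9, the barrier in electronic energy above the separated molecules at ωB97M-V/def2-TZVP//B3LYP-D3(BJ)/def2-SVP in the gas phase of the fluoro member lies 1.3 kcal/mol above that of the methyl member.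

We turn to the two transition states and take the bonds one at a time. The group on C9 stands beside C6. The bond to ask about is C6-C4. C6-C4 at the transition state of the methyl member, 2.63 Å, is shorter than that bond at the transition state of the fluoro member, 2.68 Å. Bond orders are Wiberg bond orders in the IAO basis, at B3LYP-D3(BJ)/def2-SVP. Now the other new bond, C3-C7, and the shares of change in both bonds: the two members are about the same in the C3-C7 distance, the share of its change in bond order that C3-C7 has made and the share of its change in bond order that C6-C4 has made, all at the transition state.

Each member's own pair of forming bonds comes next. At the transition state of the methyl member, C6-C4 is less advanced than C3-C7, and at the transition state of the fluoro member, C6-C4 is less advanced than C3-C7. Where along the path do the saddle points sit? The transition state is early in both members.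

Where does the step end? The methyl member comes to a reaction energy for the methyl member of -49.7 kcal/mol in electronic energy between the separate, relaxed molecules of the two sides at ωB97M-V/def2-TZVP//B3LYP-D3(BJ)/def2-SVP in the gas phase. The fluoro member comes to a reaction energy for the fluoro member of -48.7 kcal/mol in electronic energy between the separate, relaxed molecules of the two sides at ωB97M-V/def2-TZVP//B3LYP-D3(BJ)/def2-SVP in the gas phase.

Finally, the geometry's own level: the barrier in electronic energy above the separated molecules at B3LYP-D3(BJ)/def2-SVP in the gas phase for the fluoro member, 10.6 kcal/mol, is higher than that for the methyl member, 9.1 kcal/mol.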